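Which bonds have to be made and broken, by atom label, on the way across `COC(=O)C[C:7]#[N+:5][N-:2][C:4](OC)=[O:3]>>COC(=O)C[c:7]1[n:5][n:2][c:4](OC)[o:3]1`?

As drawn, from left to right, this step is a ring closure of an N-acyl nitrile imine to a 1,3,4-oxadiazole.

The ring closes through the carbonyl oxygen of the alkoxycarbonyl group on nitrogen, not through that group's alkoxy oxygen.

What is each molecule? The reactant is an open chain. Its C7-N5 is drawn as a triple bond, N5 carries a positive formal charge and N2 a negative one, and N2 is joined by a single bond to C4, the carbon of a carbonyl group whose oxygen is O3. The product is a neutral molecule built on a five-membered ring, with no formal charges anywhere in its drawing.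

What is new on the product side? The new bond is C7-O3, and it closes the ring.

What is gone? No pair of atoms bonded in the reactant stands apart in the product, so no bond is lost outright. The changes elsewhere are changes of order. In a Kekulé drawing of the ring, C7-N5 is a double bond in place of the triple one. C4-O3 drops to a single bond, and N2-C4 rises to a double bond. The two formal charges on N5 and N2 are gone as well.

What sits at the reacting atoms? C7 bears a methylene group capped by a methyl ester, and C4, the carbon bonded to O3, bears a methoxy group.

In this class one molecule becomes another; the two reaction energies told here are taken between the reactant and the product, each at its lowest located minimum, as the product side's energy less the reactant side's; a single level serves throughout, B3LYP-D3(BJ)/def2-SVP in the gas phase, for geometries and harmonic frequencies too; 298.15 K, every species an ideal gas at 1 atm.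

The correction of this step is +4.3 kcal/mol: its reaction energy is -23.4 kcal/mol in electronic energy and -19.1 kcal/mol in free energy.

Zero-point energy and thermal enthalpy give +0.7 kcal/mol of the correction, the entropy term +3.6 kcal/mol.

Taking every class together, over 14,077 computed steps in which one molecule becomes another, none larger than 26 non-hydrogen atoms, the corrections have their median at 0.0 kcal/mol; -1.7 kcal/mol to +2.8 kcal/mol holds four in five; so a step of no known class is estimated by its electronic reaction energy unchanged, with 2.8 kcal/mol as the margin.

Counting this class alone, 134 steps give a median correction of +3.7 kcal/mol, four in five between +3.3 kcal/mol and +4.4 kcal/mol; this step's own correction lies inside that range.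

For a further step of the class: add 3.7 kcal/mol to its electronic reaction energy to obtain the one in free energy; margin 0.7 kcal/mol, as far as that range reaches from the median; what the margin covers is the correction's spread, not the error of a reaction energy.

Worked on this step, the rule by the count of molecules keeps -23.4 kcal/mol; computed: -19.1 kcal/mol; 4.3 kcal/mol apart, outside the count's margin of 2.8 kcal/mol.

By the class's rule the estimate is -23.4 kcal/mol plus 3.7 kcal/mol, or -19.7 kcal/mol: a gap of 0.6 kcal/mol to the computed -19.1 kcal/mol, inside that rule's margin of 0.7 kcal/mol; here the class's rule comes nearer. On the same geometries the more reliable ωB97M-V/def2-TZVP gives this step an electronic reaction energy of -32.1 kcal/mol.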